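Note to self, reread this one slowly. Bonds to make and break in `CO[B:7](OC)[CH2:6][CH:4]=[CH2:1].FC(F)C[CH:3]=[O:9]>>CO[B:7](OC)[O:9][C@@H:3](CC(F)F)[CH2:1][CH:4]=[CH2:6]`: C1-C3 and B7-O9 form, C6-B7 breaks. Three other bonds change order as drawn: C4-C6 rises to a double bond, C1-C4 drops to a single bond, O9-C3 drops to a single bond.

Start with the boron partner. B7 carries two methoxy groups and C6, a methylene joined to C4, and the double bond runs from C4 to the terminal methylene C1. The other partner is an aldehyde: C3 carries a hydrogen, a doubly bonded oxygen O9, and a methylene that leads to a difluoromethyl end.

Now follow the three-carbon unit. That is the part I mix up. C3 bonds to C1, the end of the unit that boron does not hold. So the unit comes out transposed: in the product C1 is the methylene between C3 and C4, and C6 is the terminal methylene of the double bond. Boron keeps both methoxy groups and exchanges C6 for O9. B7 in the product carries three oxygens, and O9 is the bridge between B7 and C3. C3 now has four different neighbours, a hydrogen, O9, C1 and the methylene of the fluorinated chain, and the product is drawn with one configuration there.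

All six bond changes belong to the same step. Walk round the atoms involved: C1, C3, O9, B7, C6, C4, and back to C1. At the saddle point these reacting atoms form a ring of six atoms, and its shape is a boat.

No structure was relaxed in a solvent: each number there rests on single points at the gas-phase geometries and is set against the gas phase; energies are electronic, at B3LYP-D3(BJ)/def2-SVP, the barrier counted from the complex of the two partners; 0.5 kcal/mol or less counts as about the same. The calculation finds a barrier of 16.5 kcal/mol in the gas phase for this step. In the conductor-like model acetonitrile lowers the barrier by 0.5 kcal/mol and toluene lowers it by 0.2 kcal/mol: both count as about the same as in the gas phase. In SMD acetonitrile lowers the barrier by 0.5 kcal/mol and toluene lowers it by 0.3 kcal/mol: both count as about the same as in the gas phase. For each solvent the two continuum models, the conductor-like one and SMD, give barriers within 0.5 kcal/mol of each other. Charges are IAO charges. The labelled atoms are the allyl carbons C1, C4 and C6, the boron B7, and the aldehyde carbon C3 with its oxygen O9; at them C1-C3 and B7-O9 form, C6-B7 breaks, C4-C6 rises to a double bond, C1-C4 drops to a single bond, and O9-C3 drops to a single bond. The labelled atoms bear 0.22 e less charge, whatever its sign, at the transition state than at the reactant end of the path. In every 100 steps computed alike whose labelled atoms bear over 0.10 e less charge, signs aside, at the transition state, acetonitrile in the conductor-like model lowers the barrier in 31, raises it in 34 and leaves it about the same in 35: this step belongs to the 35 with about the same barrier; in SMD acetonitrile leaves this step's barrier about the same.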